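What can be read off the drawing before any number is asked for? The reactant is `N/C=C/C(=O)ON`, with labels `N[O:3][C:1](=[O:5])/[CH:6]=[CH:2]/N`. C1 is a carbonyl carbon: it carries the doubly bonded O5, the single-bonded O3 and the chain carbon C6. O3 bears an amino group on its other side. C6 is joined by a double bond to C2, and C2 carries an amino group of its own. The product is `NOC(N)C=C=O`, with labels `N[O:3][CH:2](N)[CH:6]=[C:1]=[O:5]`. There O3 sits on C2, still with its nitrogen, and C1 keeps only C6 and O5.

Which bonds must change, then? C2-O3 forms. C1-O3 breaks. C6-C2 drops to a single bond and C1-C6 rises to a double bond. The reacting atoms C1, C6, C2 and O3 form a ring of four atoms in the transition state.

What would one expect from this alone? The forecaster reasoned that an oxygen shifting across three carbons through so small a ring should be intrinsically difficult. It reasoned that the path would therefore lean on charge separation. The forecaster pictured the amino group on C2 pushing into the chain, so that O3 could loosen from C1 and would close onto C2 only once it had largely detached and swung over. The forecaster thought the oxygen on nitrogen should leave reasonably well, and it thought that the product should lie high in energy. From this it expected a late transition state. It expected a high barrier, since the charges would separate with no solvent to help. The forecaster concluded that the path would pass over an ion-pair-like plateau and would show two stages through its single saddle.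

To test any of this, two conventions have to be known. On the energies: barriers are counted from the minimum at the reactant end of the path; unless something else is named they are given in electronic energy, in the gas phase, at B3LYP-D3(BJ)/def2-SVP. On the bonds: by bond order is meant the Wiberg bond order in the IAO basis.

Where do O3 and its two carbon partners stand at the start of the stretch? The calculation gives a clear position: 1% into the stretch of the path in which the bonds change, the electronic energy at B3LYP-D3(BJ)/def2-SVP in the gas phase stands at 20.6 kcal/mol above the minimum at the reactant end of the path; C2-O3 is 2.39 Å long (bond order 0.03), C1-O3 is 1.41 Å long (0.94).

How high is the top? The calculation gives a barrier of 45.9 kcal/mol in electronic energy above the minimum at the reactant end of the path at B3LYP-D3(BJ)/def2-SVP in the gas phase. On the same geometries the second method gives a barrier of 46.0 kcal/mol in electronic energy above the minimum at the reactant end of the path at ωB97M-V/def2-TZVP//B3LYP-D3(BJ)/def2-SVP in the gas phase. On the height, the blind forecast of 40.0 kcal/mol for the barrier in electronic energy above the minimum at the reactant end of the path at B3LYP-D3(BJ)/def2-SVP in the gas phase came out 5.9 kcal/mol too low.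

Where along the stretch is that top? According to the calculation, the transition state comes at 63% of the stretch of the path in which the bonds change. On its position, the blind forecast that the transition state would be late does not hold: judged by how far the bond changes have come, the transition state is central.

What does O3 hold on to once the top is passed? The two carbon-oxygen distances are again the thing to look at. According to the calculation, 74% into the stretch of the path in which the bonds change, the electronic energy at B3LYP-D3(BJ)/def2-SVP in the gas phase stands at 44.1 kcal/mol above the minimum at the reactant end of the path; C2-O3 is 1.68 Å long (bond order 0.62), C1-O3 is 1.86 Å long (0.35).

Does one of the two bonds to O3 move while the other waits? On the sequence, the blind forecast that C1-O3 would change before C2-O3 along the path does not hold: along the path C2-O3 and C1-O3 change together.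

What shape does the path have as a whole? On the shape of the path, the forecast that the path would run in two stages does not hold: the path runs in one stage.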